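`C/[N:9]=[C:1](\O)[CH:4]=[CH2:5]`

Which bonds between C1, C4, C5 and N9 have to be made and broken in `C/[N:9]=[C:1](\O)[CH:4]=[CH2:5]>>C[N:9]1[CH2:5][CH:4]=[C:1]1O`? The bonds that change in this step: a carbon-nitrogen bond forms, a carbon-carbon single bond becomes a double bond, a carbon-carbon double bond becomes a single bond and a carbon-nitrogen double bond becomes a single bond; the members of its class, steps that start from one molecule, drawn from a public data set and recomputed here, share this pattern. Membership goes by the changing bonds and by which of them share an atom, not by what else the molecule bears; the largest member has 9 non-hydrogen atoms.

What does the starting molecule look like at these atoms? It is an open chain. C1 bears a hydroxyl group, a double bond to N9 and a single bond to C4. N9 bears a methyl group. C4 bears one hydrogen and a double bond to C5, and C5 is a methylene end with two hydrogens.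

Which atoms become joined? N9 and C5 stand at the two ends of the chain N9, C1, C4, C5, and C5-N9 forms between them.

Where do the double bonds lie in exchange? C4-C5 drops to a single bond, C1-N9 drops to a single bond, and C1-C4 rises to a double bond.

What is new in the product? A ring now runs through N9, C5, C4 and C1. N9 bears the methyl group and single bonds to C1 and C5, and the hydroxyl carbon C1 is double-bonded to C4, which keeps one hydrogen.

What do the reacting atoms form at the transition state? C1, C4, C5 and N9 form a ring of four atoms.

The two barriers told here count from the minimum at the reactant end of the path; in this class one molecule passes through the saddle point; all at B3LYP-D3(BJ)/def2-SVP in the gas phase, the geometries and harmonic frequencies too. No vibration is ever at rest; what all of them keep at absolute zero is the zero-point energy, and its change enters the barrier. In electronic energy the barrier is 48.8 kcal/mol, with zero-point energy 48.0 kcal/mol: this step's correction comes to -0.8 kcal/mol. Four in five of 212 counted steps of the class show a correction from -2.0 kcal/mol to -0.8 kcal/mol, median -1.3 kcal/mol; this step's correction lies at the upper end of that range. With 1.3 kcal/mol taken off, the electronic barrier met the barrier with zero-point energy within 0.7 kcal/mol in at least four of five counted steps; the same serves for a further step of the class. For this step the median correction gives 47.5 kcal/mol, the computed barrier 48.0 kcal/mol: a gap of 0.5 kcal/mol, inside the margin.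

How often such an estimate holds was counted on some computed cases of the class; for further cases it may hold less often.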